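Bonds to make and break in `[CH:2]#[CH:3].C1CC1[S:8][OH:7]>>C1CC1[S@@:8]([CH:3]=[CH2:2])=[O:7]`: C2-H7 and C3-S8 form, O7-H7 breaks. As drawn, from left to right, this step is a syn addition of a sulfenic acid to an alkyne over five centres, giving the vinyl sulfoxide. The alkyne is acetylene, `[CH:2]#[CH:3]`: C2 and C3 share a triple bond, and each carbon carries one hydrogen. The sulfenic acid, `[OH:7][S:8]C1CC1`, has S8 bonded to a cyclopropyl group, a three-membered carbon ring, and to O7, and O7 carries H7. In the vinyl sulfoxide `[CH2:2]=[CH:3][S@@:8](=[O:7])C1CC1`, C2-C3 drops to a double bond. C2 now bears two hydrogens, the former H7 among them, and C3 bears S8 and its one hydrogen. S8 now bears C3, the cyclopropyl group and O7, with the sulfur-oxygen link drawn double and the configuration at sulfur as drawn. Harmonic frequencies, geometries and energies all come from B3LYP-D3(BJ)/def2-SVP, gas phase; both barriers are heights above the separated molecules; throughout this class two molecules meet at the saddle point. The zero-point energy is the vibrational energy left at absolute zero; the saddle point's share less the starting point's is added to the electronic barrier. This step's barrier goes from 8.8 kcal/mol in electronic energy to 7.7 kcal/mol with zero-point energy: by -1.1 kcal/mol. Four in five of 338 counted steps of the class show a correction from -1.6 kcal/mol to -0.7 kcal/mol, median -1.3 kcal/mol; this step's correction lies inside that range. The electronic barrier of a further step, lowered by 1.3 kcal/mol, estimates the barrier with zero-point energy; the margin, 0.6 kcal/mol, was enough for at least four in five counted steps. Applied here the rule yields 7.5 kcal/mol, the calculation 7.7 kcal/mol; that leaves 0.2 kcal/mol, which is inside the margin.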